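How high is the barrier of the step `N[N:6]1[C:3](=O)[CH2:2][CH2:4]1>>N[N:6]=[CH2:4].O=[C:3]=[CH2:2]`, and what does its class say for a next step computed alike?

The reactant `N[N:6]1[CH2:4][CH2:2][C:3]1=O` carries an amino group on the ring nitrogen N6 and a carbonyl oxygen on C3, while C2 and C4 are methylene carbons with two hydrogens each. Its ring has four atoms, in the sequence N6, C3, C2, C4. The molecule is a cyclic amide, and N6-C3 is its amide bond. The steps of its class are taken from two public data sets and computed anew: those in which the same pattern of bonds between the same elements forms, breaks and changes in order.

The reacting atoms are these four ring atoms; the amino nitrogen and the carbonyl oxygen stand on them as substituents and keep their bonds. Two bonds break: C4-C2, which joins the two methylene carbons, and N6-C3. These two bonds share no atom. The ring comes apart into two fragments, one holding C2 and C3, the other holding C4 and N6. No new bond forms. In the first fragment, C2-C3 rises to a double bond: C3 now bears two double bonds, one to C2 and one to oxygen, and the product is ketene, `C=C=O`. In the second fragment, C4-N6 rises to a double bond: C4 is now a terminal methylene carbon, N6 keeps its amino group, and the product is the hydrazone of formaldehyde, `C=NN`. All hydrogens stay on the atoms that carry them in the reactant. At the saddle point the reacting atoms form a ring of four atoms.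

Counted from the minimum at the reactant end of the path: electronic energies, gas phase, geometries from B3LYP-D3(BJ)/def2-SVP throughout. The barrier of this step: 71.0 kcal/mol at M06-2X/def2-TZVP; 71.3 kcal/mol at ωB97M-V/def2-TZVP; the move, +0.3 kcal/mol. Of its class 85 steps are computed alike: for them that move has a median of +0.6 kcal/mol, and eight of ten lie between -0.3 kcal/mol and +1.7 kcal/mol: this step lies inside that span. In eight of ten or more of these steps the class's median, added to the barrier at M06-2X/def2-TZVP, gave the barrier at ωB97M-V/def2-TZVP to within 1.1 kcal/mol: on a next step of the class computed alike allow for that much. This step's own sum, 71.6 kcal/mol, misses its barrier at ωB97M-V/def2-TZVP by 0.3 kcal/mol: within the allowance; without the median added the miss is 0.3 kcal/mol; this step is one of the 85 steps counted.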